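`C[C:2](Cl)=[CH2:9].N#Cc1cccc([C:6](=[O:10])[O:7][OH:8])c1>>C[C@:2]1(Cl)[CH2:9][O:8]1.N#Cc1cccc([C:6]([OH:10])=[O:7])c1`

`C[C:2](F)=[CH2:9].N#Cc1cccc([C:6](=[O:10])[O:7][OH:8])c1>>C[C@:2]1(F)[CH2:9][O:8]1.N#Cc1cccc([C:6]([OH:10])=[O:7])c1`

Taken from left to right as drawn, each of the two reactions is an epoxidation of an alkene by a peracid (the Prilezhaev reaction).

The single change between the chloro member and the fluoro member is the halogen atom on C2: chlorine in the chloro member, fluorine in the fluoro member. The left-hand side of each reaction holds two molecules. One is an alkene with a methyl group and the halogen on C2 and a methylene end at C9. The other is a peracid, a benzene ring with a cyano group and, in the meta position to it, the peracid group, in which C6 is double-bonded to O10 and single-bonded to O7, O7 is bonded to O8, and O8 carries H8. The right-hand side also holds two molecules: an epoxide, a three-membered ring of two carbons and one oxygen, and a carboxylic acid. The bonds new on the right are C9-O8, C2-O8 and H8-O10. O8-H8 and O8-O7 are lost. C9-C2 drops to a single bond, C6-O10 drops to a single bond, and O7-C6 rises to a double bond. The halogen sits on C2 on both sides, on an atom whose bonds change: an alkene carbon on the left, a ring atom of the epoxide on the right.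

The four numbers rest on the structures optimised at B3LYP-D3(BJ)/def2-SVP; gas phase and electronic energy are common to the four reaction energies; either member's reaction energy is a difference between the separate, relaxed molecules of the two sides: right-hand side less left-hand side; reaction energies are ranked with their signs, the more negative being the lower, and not ranked at 1.0 kcal/mol or less apart. The reaction energies at B3LYP-D3(BJ)/def2-SVP are -50.1 kcal/mol (the chloro member) and -53.2 kcal/mol (the fluoro member); the two differ by 3.1 kcal/mol, with the fluoro member the lower. At B3LYP-D3(BJ)/def2-TZVP, -47.2 kcal/mol is computed as the reaction energy of the chloro member, -50.0 kcal/mol as that of the fluoro member, so that the fluoro member lies 2.8 kcal/mol lower. The difference, the fluoro member's reaction energy less the chloro member's, is itself a reaction energy: that of a formal exchange, the fluoro member's reaction run forwards and the chloro member's run backwards. As the level changes, the chloro member's reaction energy shifts by +2.9 kcal/mol, the fluoro member's by +3.2 kcal/mol: the difference goes from -3.1 kcal/mol to -2.8 kcal/mol, a change of 0.3 kcal/mol. From 492 reactions of this class 756 pairs were formed and counted: a reaction energy shifts by 2.8 kcal/mol in the median, a difference by 0.2 kcal/mol (sizes only); eight in ten differences change by 0.5 kcal/mol at most; for the 418 pairs that can be ranked at B3LYP-D3(BJ)/def2-SVP, the ranking at B3LYP-D3(BJ)/def2-TZVP is the same in 401, reversed in none and too close to call in 17; this pair is one of the pairs counted for the class. Looking ahead to the next pair of this class, carry the difference at B3LYP-D3(BJ)/def2-SVP over unchanged; eight times out of ten the difference at B3LYP-D3(BJ)/def2-TZVP lies within 0.5 kcal/mol of that; of the 418 ranked pairs the ranking survives in 401; single reaction energies are shifted at least twice as much, 2.8 kcal/mol against 0.2 kcal/mol in the median; what is measured is the change of level, not the error of either level. This pair's own difference changes by 0.3 kcal/mol between the two settings, within the rule's 0.5 kcal/mol; the fluoro member stays the lower member, at B3LYP-D3(BJ)/def2-SVP and at B3LYP-D3(BJ)/def2-TZVP.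

How often such an estimate holds was counted on some computed cases of the class; for further cases it may hold less often.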